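Five atoms make up the ring at the saddle point in which the bonds change, and the reaction as drawn carries their labels: `N#CC[N:9]=[N+:3]=[N-:1].COC(=O)[CH:5]=[C:7](C)C>>COC(=O)[C@@H:5]1[N:9](CC#N)[N:3]=[N:1][C:7]1(C)C`. N9, N3 and N1 are the azide chain of `N#CC[N:9]=[N+:3]=[N-:1]`, and N9 carries the methylene group that bears the cyano group. C5 and C7 are the two alkene carbons of `COC(=O)[CH:5]=[C:7](C)C`. C5 carries the ester group and one hydrogen, and C7 carries two methyl groups.

As drawn, from left to right, this step is a 1,3-dipolar cycloaddition of an azide to an alkene.

What must change in the drawn structures? Each alkene carbon gains a new bond to an end of the azide chain: N9-C5 forms, and N1-C7 forms. C5-C7 drops to a single bond, and so does N9-N3. N3 stands between N9 and N1 on both sides of the arrow.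

On which structures do the energies stand? The saddle point and the minima on both sides were optimised at B3LYP-D3(BJ)/def2-SVP. Every other level named below is a single point on those geometries. Two questions are open: how high is the barrier at each level, and how far does each single-point barrier stand from the one at the level of the geometries?

How high is the saddle point above the two separated reactants? The level is B3LYP-D3(BJ)/def2-SVP in the gas phase and the energies are given in electronic energy, unless something else is named; a barrier is counted from the separated molecules. The calculation gives this step a barrier in electronic energy above the separated molecules at B3LYP-D3(BJ)/def2-SVP in the gas phase that comes to 12.6 kcal/mol.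

What do the single points give for the same saddle point? The first of them yields a barrier in electronic energy above the separated molecules at M06-2X/6-311+G(d,p)//B3LYP-D3(BJ)/def2-SVP in the gas phase that comes to 17.7 kcal/mol. Next stands a barrier in electronic energy above the separated molecules at PBE0-D3(BJ)/def2-TZVP//B3LYP-D3(BJ)/def2-SVP in the gas phase that comes to 17.5 kcal/mol. The third brings a barrier in electronic energy above the separated molecules at ωB97M-V/def2-TZVP//B3LYP-D3(BJ)/def2-SVP in the gas phase that comes to 19.5 kcal/mol.

What separates the two sides of the arrow? The step as a whole has a -29.1 kcal/mol reaction energy in electronic energy between the separate, relaxed molecules of the two sides at B3LYP-D3(BJ)/def2-SVP in the gas phase. The first single point yields a -34.2 kcal/mol reaction energy in electronic energy between the separate, relaxed molecules of the two sides at M06-2X/6-311+G(d,p)//B3LYP-D3(BJ)/def2-SVP in the gas phase. Next stands a -30.9 kcal/mol reaction energy in electronic energy between the separate, relaxed molecules of the two sides at PBE0-D3(BJ)/def2-TZVP//B3LYP-D3(BJ)/def2-SVP in the gas phase. The third brings a -33.2 kcal/mol reaction energy in electronic energy between the separate, relaxed molecules of the two sides at ωB97M-V/def2-TZVP//B3LYP-D3(BJ)/def2-SVP in the gas phase.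

That leaves the distance of each barrier from the level of the geometries, taken in the same order. To begin, set against B3LYP-D3(BJ)/def2-SVP, M06-2X/6-311+G(d,p)//B3LYP-D3(BJ)/def2-SVP raises the barrier, counted from the separated molecules, by 5.1 kcal/mol, both in electronic energy in the gas phase. Then, set against B3LYP-D3(BJ)/def2-SVP, PBE0-D3(BJ)/def2-TZVP//B3LYP-D3(BJ)/def2-SVP raises the barrier, counted from the separated molecules, by 4.9 kcal/mol, both in electronic energy in the gas phase. Finally, set against B3LYP-D3(BJ)/def2-SVP, ωB97M-V/def2-TZVP//B3LYP-D3(BJ)/def2-SVP raises the barrier, counted from the separated molecules, by 6.9 kcal/mol, both in electronic energy in the gas phase.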